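Student: if I take the saddle point of this step to other levels of theory, what happens to its barrier?

Tutor: Start with the two molecules, `O=c1o[cH:3][cH:4][cH:8][cH:1]1` and `NC(=O)[CH:7]=[CH2:5]`. In the first, C1 stands next to the ring carbonyl carbon, and C3 carries the ring oxygen. C4 and C8 lie between them and carry only hydrogen. In the second, C7 carries the amide group and C5 is the methylene end. Now the step as drawn: `O=c1o[cH:3][cH:4][cH:8][cH:1]1.NC(=O)[CH:7]=[CH2:5]>>NC(=O)[C@@H:7]1[C@H:1]2C(=O)O[C@H:3]([CH:4]=[CH:8]2)[CH2:5]1`

As drawn, from left to right, this step is a Diels-Alder reaction of a 2-pyrone with an alkene.

Two bonds form, C1-C7 and C3-C5. The amide-bearing carbon therefore joins the carbon beside the ring carbonyl, and the methylene end joins the carbon on the ring oxygen. C7-C5 drops to a single bond, and so do C1-C8 and C4-C3, while C4-C8 rises to a double bond. In the product, C1 and C3 are linked by three bridges: one through C8 and C4, one through C7 and C5, and one through the carbonyl carbon and the oxygen.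

The transition state is s-cis: the carbonyl group on C7 has its oxygen on the same side of its bond to C7 as the double bond C7-C5. That saddle point and the minima on both sides were optimised at B3LYP-D3(BJ)/def2-SVP. Every other level here is a single point on those geometries. So two questions stay open. What does each other level do to the barrier, and what value does the barrier take at each level?

Here is the convention for what comes next: unless the sentence names something else, read every energy as electronic energy at B3LYP-D3(BJ)/def2-SVP in the gas phase and every barrier as measured from the separated molecules.

Take the shifts ahead of the barriers. In the calculation, going from B3LYP-D3(BJ)/def2-SVP to M06-2X/6-31G(d)//B3LYP-D3(BJ)/def2-SVP, in electronic energy in the gas phase, moves the barrier, counted from the separated molecules, by 0.6 kcal/mol: the two values count as about the same.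

Next comes the second single point. By the calculation, going from B3LYP-D3(BJ)/def2-SVP to ωB97X-D/def2-SVP//B3LYP-D3(BJ)/def2-SVP, in electronic energy in the gas phase, raises the barrier, counted from the separated molecules, by 3.1 kcal/mol.

The third single point remains. Computed, going from B3LYP-D3(BJ)/def2-SVP to ωB97X-D/def2-TZVP//B3LYP-D3(BJ)/def2-SVP, in electronic energy in the gas phase, raises the barrier, counted from the separated molecules, by 7.0 kcal/mol.

Now the barriers themselves, level by level. As computed, on the geometries optimised at B3LYP-D3(BJ)/def2-SVP, the saddle point's and those of the minima on both sides, the barrier in electronic energy above the separated molecules in the gas phase comes to 11.0 kcal/mol at B3LYP-D3(BJ)/def2-SVP, 11.6 kcal/mol at M06-2X/6-31G(d), 14.1 kcal/mol at ωB97X-D/def2-SVP and 18.0 kcal/mol at ωB97X-D/def2-TZVP.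

And the reaction energy, from the two molecules to `NC(=O)[C@H]1C[C@H]2C=C[C@@H]1C(=O)O2`? The geometry's own level gives a -26.6 kcal/mol reaction energy at B3LYP-D3(BJ)/def2-SVP in the gas phase, in electronic energy, between the separate, relaxed molecules of the two sides. The single point with the next level gives a -33.3 kcal/mol reaction energy at M06-2X/6-31G(d)//B3LYP-D3(BJ)/def2-SVP in the gas phase, in electronic energy, between the separate, relaxed molecules of the two sides. After it comes a -34.3 kcal/mol reaction energy at ωB97X-D/def2-SVP//B3LYP-D3(BJ)/def2-SVP in the gas phase, in electronic energy, between the separate, relaxed molecules of the two sides. The last entry is a -27.8 kcal/mol reaction energy at ωB97X-D/def2-TZVP//B3LYP-D3(BJ)/def2-SVP in the gas phase, in electronic energy, between the separate, relaxed molecules of the two sides.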